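Study note on one rearrangement, forecast first and calculation second. The forecaster could see the structures, the bonds that change, the level, the medium and what was asked; it could see no number from the calculation, neither an energy nor a length.

Here is the step as drawn: `CN(C)[C:7]([O:6][CH2:1][C:9](c1ccccn1)=[CH2:2])=[S:8]>>CN(C)[C:7](=[O:6])[S:8][CH2:2][C:9](c1ccccn1)=[CH2:1]`. As drawn, from left to right, this step is a concerted [3,3] rearrangement of an O-allylic thiono compound to the S-allylic thiolo compound.

Reading the left side: C7 carries the dimethylamino group, a double bond to S8 and a single bond to O6. O6 is joined to the methylene carbon C1, C1 to C9, and C9 carries the pyridine ring and a double bond to the terminal methylene carbon C2. On the right side the same skeleton has S8 joined to C2 and O6 free of C1. The atoms to follow run S8, C7, O6, C1, C9, C2 and back to S8. S8-C2 forms and O6-C1 breaks. C7-O6 rises to a double bond and S8-C7 drops to a single bond. C1-C9 rises to a double bond and C9-C2 drops to a single bond.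

What would someone with only this drawing say? The forecaster reasoned that trading a carbon-sulfur double bond for a stronger carbon-oxygen double bond would make the step strongly exergonic. From that it expected an early saddle point, with the breaking O6-C1 moderately stretched and the forming S8-C2 still long. The forecaster argued that a large, polarizable sulfur would start bonding at long range. The forecaster thought the dimethylamino group on C7 would donate into the thiocarbonyl and loosen O6-C1, which should lower the barrier. The forecaster reasoned that the pyridine ring on C9 would also lower the barrier by stabilizing positive charge building at the allyl end, but it was probably mistaken about that stabilization: the ring is electron-poor and sits on the middle carbon of the allyl unit, where it cannot delocalize the charge.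

Now the calculation, geometry first. The path runs in one stage, over a saddle point with a single imaginary frequency of 464i cm-1. At the saddle point the reacting atoms form a ring of six atoms, in a chair.

For the breaking bond the calculation has O6-C1 at 1.43 Å at the reactant end of the path and O6-C1 at 1.85 Å at the transition state. The forecast of 2.00 Å for O6-C1 is 0.15 Å longer than the calculated value and counts as a hit. The optimised structures on the forming side give S8-C2 at 1.84 Å at the product end of the path and S8-C2 at 2.49 Å at the transition state. The forecast of 2.65 Å for S8-C2 is 0.16 Å longer than the calculated value.

What moves at the saddle point? O6-C1 makes up 82% of the stretching of the two forming and breaking bonds in the imaginary mode, and S8-C2 makes up 18% of the stretching of the two forming and breaking bonds in the imaginary mode.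

Next, the electronic side of the same structure. Bond orders are Wiberg bond orders in the IAO basis and charges are IAO charges, at B3LYP-D3(BJ)/def2-SVP. The saddle point has an S8-C2 bond order of 0.36 at the transition state and an O6-C1 bond order of 0.46. On the side of C7 the optimised structure shows a C7-O6 bond order of 1.34 and an S8-C7 bond order of 1.25. On the side of C9 it shows a C1-C9 bond order of 1.29 and a C9-C2 bond order of 1.48.

For O6 the calculation pairs a charge of -0.32 e on O6 at the reactant end of the path with a charge of -0.43 e on O6 at the transition state. For S8 the pairing is a charge of -0.32 e on S8 at the reactant end of the path with a charge of -0.22 e on S8 at the transition state.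

How far have the two drawn bonds come? S8-C2 has covered 37% of the way to its product bond order, and O6-C1 has covered 49% of the way to its product bond order. On average the two forming and breaking bonds stand at 43% of their change in bond order. The blind forecast that the transition state would be early does not hold: this is a central transition state.

Energies come last, and the convention goes down here: barriers are counted from the reactant at its lowest located minimum; unless something else is named they are given in free energy (low modes after Grimme, 1 atm), in the gas phase, at ωB97X-D/def2-SVP//B3LYP-D3(BJ)/def2-SVP. Across the whole step, left to right, the calculation has a reaction energy of -11.1 kcal/mol in free energy (low modes after Grimme, 1 atm) between the separate, relaxed molecules of the two sides at ωB97X-D/def2-SVP//B3LYP-D3(BJ)/def2-SVP in the gas phase.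

Then the medium. Going from the gas phase to the SMD (solvation model based on density) continuum model of acetonitrile at B3LYP-D3(BJ)/def2-SVP, in electronic energy, lowers the barrier, counted from the reactant at its lowest located minimum, by 1.4 kcal/mol. Going from the gas phase to the SMD (solvation model based on density) continuum model of toluene at B3LYP-D3(BJ)/def2-SVP, in electronic energy, moves the barrier, counted from the reactant at its lowest located minimum, by 0.5 kcal/mol, which counts as about the same.

How high is the barrier itself? On the geometries optimised at B3LYP-D3(BJ)/def2-SVP, the saddle point's and those of the minima on both sides, the barrier in free energy (low modes after Grimme, 1 atm) above the reactant at its lowest located minimum in the gas phase comes to 26.3 kcal/mol at B3LYP-D3(BJ)/def2-SVP, 31.0 kcal/mol at M06-2X/6-311+G(d,p), 31.7 kcal/mol at M06-2X/def2-TZVP, 27.3 kcal/mol at PBE0-D3(BJ)/def2-TZVP and 32.4 kcal/mol at ωB97X-D/def2-SVP. The blind forecast of 25.0 kcal/mol for the barrier in free energy (low modes after Grimme, 1 atm) above the reactant at its lowest located minimum at ωB97X-D/def2-SVP//B3LYP-D3(BJ)/def2-SVP in the gas phase lies 7.4 kcal/mol under the calculated value.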